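The forecaster thought at once of a cycloaddition in which a three-atom unit adds across a triple bond. The drawn structures say as much: `COc1ccc(/[CH:8]=[N+:3](/C)[O-:4])cc1.C[C:5]#[CH:1]>>COc1ccc([C@@H:8]2[N:3](C)[O:4][C:5](C)=[CH:1]2)cc1`. To fix the names, partner A is `COc1ccc(/[CH:8]=[N+:3](/C)[O-:4])cc1`, which bears N3, O4 and C8, and partner B is `[CH:1]#[C:5]C`, which bears C1 and C5. In partner A the carbon C8 carries the methoxyphenyl ring, N3 carries a methyl group and a formal positive charge, and O4 carries the formal negative charge. In partner B the carbon C1 is the terminal one with a hydrogen, and C5 carries the methyl group. Two new bonds are needed. C8-C1 forms and O4-C5 forms, so a ring of five atoms closes.

On the height of the climb, the forecaster reasoned that the straight alkyne would have to bend. It reasoned also that partner A would give up some of its conjugation with the aryl ring on the way. The forecaster thought that neither partner had any strong push toward reaction, and it expected a middling barrier on that account.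

On the geometry, the forecaster expected the two new bonds to be unequal at the saddle point. It reasoned that the bond to the open, terminal carbon would be driven by the stronger orbital pairing and should be the shorter of the two. The bond from oxygen to the methyl-bearing carbon should be held back, the forecaster argued, by the methyl group and by a weaker orbital pairing, so that it would be the longer one. The forecaster judged that both contacts would still be some way from their final lengths and that the alkyne would be only partly bent. It concluded that the transition state should lie in the middle of the path.

Now to what the calculation finds for the molecule itself. At the saddle point the five reacting atoms form the ring, with lengths of 2.17 Å for C8-C1 and 2.11 Å for O4-C5 at the transition state. For scale, the finished ring has C8-C1 measuring 1.51 Å at the product end of the path and O4-C5 measuring 1.37 Å. How far have the bonds come? A word on terms: by bond order is meant the Wiberg bond order in the IAO basis, by charge the IAO charge, at B3LYP-D3(BJ)/def2-SVP. At this level the bond order of C8-C1 at the transition state, 0.35, and that of O4-C5, 0.31, are about the same. By the same count, on average the two forming bonds stand at 33% of their change in bond order at the transition state. Does the ring close in separate events? At this level along the path the bonds change in one stage.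

Then the energies, with the convention stated once: energies are given in electronic energy at ωB97M-V/def2-TZVP//B3LYP-D3(BJ)/def2-SVP in the gas phase, unless something else is named, and a barrier is counted from the separated molecules. For the climb to the saddle point this level of theory gives a barrier of 16.4 kcal/mol. For the whole step it gives a reaction energy of -46.5 kcal/mol between the separate, relaxed molecules of the two sides at ωB97M-V/def2-TZVP. What does it cost to bring each partner into shape? In the breakdown of the climb that the calculation gives, the 16.8 kcal/mol of electronic energy to distort partner A, the 11.2 kcal/mol of electronic energy to distort partner B and the electronic interaction energy of -15.6 kcal/mol between them add up to the barrier of 12.4 kcal/mol in electronic energy above the separated molecules at B3LYP-D3(BJ)/def2-SVP.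

That leaves the guesses, one at a time. On the height of the climb, the blind forecast of 16.0 kcal/mol for the barrier in electronic energy above the separated molecules at ωB97M-V/def2-TZVP//B3LYP-D3(BJ)/def2-SVP in the gas phase came out 0.4 kcal/mol too low, which counts as a hit. On the carbon-carbon contact, the blind forecast of 2.15 Å for C8-C1 at the transition state came out 0.02 Å too short, which counts as a hit. On the contact from oxygen, the forecast of 2.35 Å for O4-C5 came out 0.24 Å too long. On the place of the saddle point along the path, the blind forecast that the transition state would be central does not hold: the saddle point is early.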